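`C[Si](C)(C)[N:1]=[N+:4]=[N-:6].CC(=O)[C:8](C)=[CH2:5]>>CC(=O)[C@@:8]1(C)[N:6]=[N:4][N:1]([Si](C)(C)C)[CH2:5]1`

`C[Si](C)(C)[N:1]=[N+:4]=[N-:6].C[C:8](C)=[CH2:5]>>C[Si](C)(C)[N:1]1[N:4]=[N:6][C:8](C)(C)[CH2:5]1`

One class holds both reactions shown: taken from left to right as drawn, either one is a 1,3-dipolar cycloaddition of an azide to an alkene.

Both reactions start from the same azide, trimethylsilyl azide, with silicon on N1 and its three nitrogens in the order N1, N4, N6; N4 carries a formal plus charge and N6 a formal minus charge. Both also use an alkene whose methylene end is C5 and whose other end, C8, bears a methyl group. In the acetyl member the second group on C8 is an acetyl group; in the methyl member it is a second methyl group.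

On the right-hand side of each reaction stands one molecule, a five-membered ring of three nitrogens and two carbons. Its atoms in order are N1, N4, N6, C8 and C5. Two new bonds close it: N1-C5 forms and N6-C8 forms. C5-C8 drops to a single bond, and N1-N4 drops to a single bond. The formal charges on N4 and N6 are gone.

The changed group sits directly on C8, an atom whose bonds change, on both sides: on the left on an alkene carbon, on the right on the ring carbon bonded to N6 and C5. In the acetyl member's product C8 carries four different groups and is drawn as a stereocentre; in the methyl member's product its two methyl groups leave it without one.

A difference of 1.0 kcal/mol or less is too close to call; above that, the lower reaction energy is the more negative or less positive one; the level B3LYP-D3(BJ)/def2-SVP and electronic energy are common to the four reaction energies; a reaction energy is, for both members, the difference between the separate, relaxed molecules of the two sides, left-hand side subtracted from right-hand side; in the solvent model no structure is relaxed again: reactants and products stand as optimised in the gas phase.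

The acetyl member has a reaction energy of -20.3 kcal/mol in the gas phase, the methyl member one of -20.9 kcal/mol, 0.6 kcal/mol from each other: no lower member is named.

For the reaction energy in a conductor-like polarizable continuum model of acetonitrile the calculation returns -20.0 kcal/mol for the acetyl member and -22.3 kcal/mol for the methyl member, so that the methyl member lies 2.3 kcal/mol lower.

The difference, the methyl member's reaction energy less the acetyl member's, is what a formal exchange would cost or give: the methyl member's reaction forwards together with the acetyl member's backwards.

From the gas phase to the conductor-like model of acetonitrile, +0.3 kcal/mol is the shift of the acetyl member's reaction energy and -1.4 kcal/mol that of the methyl member's; that takes the difference from -0.6 kcal/mol to -2.3 kcal/mol: a change of 1.7 kcal/mol.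

In this class, where 837 pairs of 758 reactions are counted, a reaction energy shifts by 1.0 kcal/mol in the median, a difference by 0.5 kcal/mol (sizes only); eight in ten differences change by 1.3 kcal/mol at most; a lower member can be named in the gas phase in 574 pairs: in the conductor-like model of acetonitrile the same member is lower in 505, the other in 8, and the call is too close in 61; this pair is one of the pairs counted for the class.

If a pair is a new one of this class, take the difference as it stands in the gas phase and use that value in the conductor-like model of acetonitrile: eight pairs out of ten stay within 1.3 kcal/mol; the lower member stays the lower in 505 of 574 pairs that can be ranked; one reaction energy alone shifts by 1.0 kcal/mol in the median, at least double the 0.5 kcal/mol of a difference; what is measured is the change of medium, not the error of the continuum model.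

Held against that rule, this pair's difference changes by 1.7 kcal/mol, outside the rule's 1.3 kcal/mol; no ranking can be given in the gas phase; in the conductor-like model of acetonitrile the methyl member is the lower.

How often such an estimate holds was counted on some computed cases of the class; for further cases it may hold less often.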